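Question: the reactant `C=[CH:7][N:2](O)[C:9](=[O:8])[OH:5]` has two rival four-centre channels that hand its vinyl carbon from nitrogen to an oxygen; how high is each barrier, and what do the two saddle points look like?

Read the drawn structure of the reactant. The nitrogen N2 carries three groups: a hydroxyl group, the vinyl carbon C7, and the carboxyl carbon C9. C9 in turn bears two oxygens, the carbonyl oxygen O8 and the hydroxyl oxygen O5. Either oxygen sits two bonds from N2, so either one closes a ring of four atoms with C7, N2 and C9.

The fork lies in the choice of oxygen. Channel 2 is `C=[CH:7][N:2](O)[C:9](=O)[OH:5]>>C=[CH:7][OH:5].O=[C:9]=[N:2]O`. Here C7-O5 forms, N2-C7 breaks and C9-O5 breaks, and the product side holds two molecules, `C=CO` and `O=C=NO`. Channel 1 is `C=[CH:7][N:2](O)[C:9](O)=[O:8]>>C=[CH:7][O:8]/[C:9](O)=[N:2]\O`. Here C7-O8 forms and N2-C7 breaks, N2-C9 rises to a double bond, C9-O8 drops to a single bond, and the product is one molecule, `C=CO/C(O)=N\O`.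

The forecaster reasoned that the carbonyl oxygen would be the better nucleophile of the two oxygens. It reasoned that the polarisation of the carbamate unit would point in the direction that the shift to the carbonyl oxygen needs. The forecaster argued that this shift would break one sigma bond and make one, and that the product would keep all its heavy atoms in one piece. For the hydroxyl oxygen the forecaster pictured three sigma bonds changing in the same four-membered ring, and it thought that the stability of the two fragments would be felt in the products only. The forecaster expected that channel 1 would have the lower barrier, and the margin should be a moderate one.

Now the saddle points, channel 2 before channel 1. For channel 2 the calculation gives 1.66 Å for C7-O5 and 1.88 Å for N2-C7 and 1.60 Å for C9-O5 at the transition state of channel 2. A word on the measure of change: bond orders are Wiberg bond orders in the IAO basis, at B3LYP-D3(BJ)/def2-SVP on the data set's geometries. On the bond to nitrogen and the new bond to oxygen in channel 2: N2-C7 has made 58% of its change in bond order at the transition state of channel 2, and C7-O5 has made 55% of its change in bond order. For the third changing bond of that ring, C9-O5 has made 43% of its change in bond order. For channel 1 the calculation gives 1.85 Å for C7-O8 and 1.93 Å for N2-C7 at the transition state of channel 1. On its two bonds at C7: N2-C7 has made 58% of its change in bond order, and C7-O8 has made 46% of its change in bond order.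

The next question is how high each saddle point stands. On the convention: energies are given in electronic energy at B3LYP-D3/TZVP in the gas phase, unless something else is named, and a barrier is counted from the reactant as the data set optimised it on its own. The energies are the RGD1 data set's own, at B3LYP-D3/TZVP; the set assigned each saddle point to its reaction with a trained classifier and reports no path followed from any of them at a DFT level; bond orders and charges are ours, at B3LYP-D3(BJ)/def2-SVP on the data set's geometries. On which barrier stands where: the blind forecast that channel 1 would have the lower barrier holds: the barrier in electronic energy at B3LYP-D3/TZVP in the gas phase (above the reactant as the data set optimised it on its own) on channel 2, 81.4 kcal/mol, is higher than that on channel 1, 66.8 kcal/mol. The calculation finds that the barrier in electronic energy at B3LYP-D3/TZVP in the gas phase (above the reactant as the data set optimised it on its own) of channel 2 lies 14.6 kcal/mol above that of channel 1. On the choice between the two: channel 1 is favoured over channel 2, of the channels that the data set holds from this reactant. On the size of the gap: the blind forecast of 6.0 kcal/mol for the gap by which channel 1 would lie below the other, both barriers taken in electronic energy at B3LYP-D3/TZVP in the gas phase (above the reactant as the data set optimised it on its own), came out 8.6 kcal/mol too small.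

The energies of the two product sides come next: according to the calculation, the reaction energy in electronic energy at B3LYP-D3/TZVP in the gas phase (between the molecules of the two sides, each as the data set optimised it on its own) on channel 2, 33.9 kcal/mol, is higher than that on channel 1, 22.6 kcal/mol.

What sets the two saddle points apart? The bond that both channels share is N2-C7. On its length, N2-C7 at the transition state of channel 2, 1.88 Å, is shorter than that bond at the transition state of channel 1, 1.93 Å. On its change in bond order, the share of its change in bond order that N2-C7 has made at the transition state of channel 1, 58%, and that at the transition state of channel 2, 58%, are about the same. On the position of each saddle point between its two sides, the transition state is central in both channels.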